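Which bonds have to be made and which broken in `[NH2+:9]([C@@](C(=O)N[C@@H](CS)C(=O)O)([O-:4])OCC(F)(F)F)CCC.[c:10]1(=[O:5])cccc[nH:7]1>>O([C@]([NH:9]CCC)(C(N[C@H](C(O)=O)CS)=O)[OH:4])CC(F)(F)F.[c:10]1([OH:5])cccc[n:7]1`? O4-H7 and H9-O5 form; N9-H9 and N7-H7 break. The step is a proton relay via 2-pyridone that turns a zwitterionic tetrahedral adduct into the neutral one.

What sits on the reacting atoms? N9 carries the propyl group, a second hydrogen and the central carbon, and it bears the formal positive charge. O4 stands on that same carbon and bears the formal negative charge; the trifluoroethoxy group and the amide carbonyl complete the four bonds of the carbon. In the pyridone, H7 sits on the ring nitrogen N7, and O5 is drawn doubly bonded to C10, the neighbouring ring carbon. In the products the former H7 is bonded to O4 and the former H9 to O5.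

What has to be known? At the transition state, does each hydrogen stand nearer its old partner or its new one, and do the two hydrogens stand alike? Two measures are needed, length and bond order; Wiberg bond orders come from GFN2-xTB.

The reference comes from the reactants, where the calculation yields an N9-H9 separation of 1.04 Å at the reactant end of the path and N7-H7 at 1.05 Å at the start of the path. Now H7: the optimised saddle point shows O4-H7 at 1.15 Å at the saddle beside an N7-H7 length of 1.36 Å at the transition state. Its two bonds carry O4-H7 with a bond order of 0.51 and N7-H7 with a bond order of 0.35. And H9? Here the structure shows an H9-O5 distance of 1.43 Å in the transition state beside N9-H9 of length 1.12 Å at the saddle point. The matching values are H9-O5 with a bond order of 0.23 and N9-H9 with a bond order of 0.65.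

What of the carbon-oxygen link in the ring, drawn double in the pyridone? The saddle point has O5-C10 with a bond order of 1.36. For comparison, the products have O4-H7 measuring 1.00 Å at the end of the path and H9-O5 at 1.00 Å at the path's product end.

That leaves the energies. The measure is gas-phase electronic energy, from the reactant-side minimum, unless noted; at the start of the path the molecules form a single complex. Behind energies and geometries stands OrbMol v2, which is a neural network potential. How high is the saddle point? The step has a 4.9 kcal/mol barrier. And where do the products lie? The calculation gives a reaction energy of -1.7 kcal/mol, from the first minimum to the last, the products staying together as one complex. One starting conformer stands behind the barrier. The potential was fitted to ωB97M-V with def2-TZVPD. To agree with DFT on similar steps, the energy of the saddle point was lowered by three tenths of a kcal/mol.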